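`C(F)(F)(F)c1c(OC[CH:4]=[CH2:9])[c:2]cc(C[C@H]2SC(N(CC3(CCCCC3)C)C2=O)=O)c1`

How high is the barrier for the aryl radical carbon C2 to bond to C9 of its own allyl group? We put the step on the board: `C(F)(F)(F)c1c(OC[CH:4]=[CH2:9])[c:2]cc(C[C@H]2SC(N(CC3(CCCCC3)C)C2=O)=O)c1>>C1Oc2[c:2](cc(C[C@@H]3C(=O)N(CC4(C)CCCCC4)C(=O)S3)cc2C(F)(F)F)[CH2:9][CH:4]1`. As drawn, the step is a closure of a six-membered ring by an aryl radical onto an allyl group.

Let us read the drawing atom by atom. C2 is a ring carbon of the arene that carries no hydrogen. One of its neighbours on the ring bears the oxygen of the allyl ether, and the other carries a hydrogen. Next to the oxygen-bearing carbon, on its other side, stands the trifluoromethyl group. From the oxygen, a methylene group links to C4, and C4 is double-bonded to the terminal carbon C9.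

What has to change? One bond forms, C9-C2, and none breaks. C9-C4 becomes a single bond, and in the product C4 carries the radical.

Two questions stand open at the board. How long is the forming bond at the saddle point? And how much has the double bond stretched there? In the reactant we read C9-C4 at 1.32 Å at the start of the path. The optimised transition state has a C9-C2 separation of 2.33 Å at the saddle point and C9-C4 at 1.34 Å in the transition structure. In the product we find a C9-C2 separation of 1.51 Å at the product end of the path and C9-C4 at 1.49 Å at the end of the path.

Now we come back to our opening question, and to the energy balance of the step. Turning to energy, gas-phase electronic energy is meant, counted from the minimum on the reactant side. OrbMol v2 (a neural network potential) provided both geometries and energies. For this ring closure the calculation returns a barrier that comes to 7.6 kcal/mol. The step as drawn carries a -38.2 kcal/mol reaction energy from one end of the path to the other. The path was followed from one starting conformer. The potential imitates ωB97M-V/def2-TZVPD.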